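`C[C:10]#[N+:1][N-:7]/[CH:8]=[C:5](/F)[CH3:9]`

The bonds that have to be made and broken are H9-C10, which forms, and H9-C9, which breaks, in `C[C:10]#[N+:1][N-:7]/[CH:8]=[C:5](/F)[CH3:9]>>C/[CH:10]=[N:1]/[N:7]=[CH:8]\[C:5](F)=[CH2:9]`. As drawn, from left to right, this step is a [1,6] shift of hydrogen from a methyl group, cis to the dipole on the far carbon of the vinyl group, to the nitrile carbon of an N-vinyl nitrile imine, giving an azine. This shift is one of two rival steps of this nitrile imine, and this calculation does not show it to beat the other, ring closure to a 4H-pyrazole. In the reactant, C10 carries a methyl group and is triply bonded to N1, which bears the formal positive charge. N7 bears the formal negative charge and is singly bonded to N1 and to C8. C8 carries one hydrogen and is doubly bonded to C5, which carries fluorine and the methyl carbon C9, the bearer of H9. N1-C10 is drawn triple in the reactant and double in the product. C8-N7 rises to a double bond, C5-C8 drops to a single bond, and C9-C5 rises to a double bond. The product is an uncharged azine in which C10 now bears the former H9 and C9 is a methylene end. Geometries from B3LYP-D3(BJ)/def2-SVP; on them electronic energies in the gas phase, barriers from the reactant at its lowest located minimum. The barrier of this step: 25.0 kcal/mol at B3LYP-D3(BJ)/def2-SVP; 26.6 kcal/mol at ωB97M-V/def2-TZVP; the move, +1.6 kcal/mol. The median move among 99 steps of its class computed alike is +1.3 kcal/mol; between -0.2 kcal/mol and +2.3 kcal/mol fall eight of ten moves: this step lies inside that span. The class's median move, +1.3 kcal/mol, is smaller than the allowance, so it is the allowance that counts; for a next step of this class computed alike, add the class's median to its barrier at B3LYP-D3(BJ)/def2-SVP and allow 1.5 kcal/mol either way for the barrier at ωB97M-V/def2-TZVP: eight of ten or more of the steps counted came within the allowance. With nothing added this step's barriers at B3LYP-D3(BJ)/def2-SVP and at ωB97M-V/def2-TZVP lie 1.6 kcal/mol apart; the sum comes to 26.3 kcal/mol with the median, 0.3 kcal/mol away: within the allowance. This step is one of the 99 steps counted.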